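Student: How does the hydrogen get from the hydroxyl oxygen to the ketone carbon in this fragmentation, and how high is the climb?

Start with what the drawing shows. The reactant is `CC(=O)C(=O)NO`, with labels `C[C:4](=O)[C:5](=[O:8])[NH:2][OH:6]`. C4 is a ketone carbon that carries a methyl group and its own carbonyl oxygen. It is joined directly to C5, the amide carbonyl carbon, whose oxygen is O8. C5 is bonded to N2, N2 bears one hydrogen and the oxygen O6, and O6 carries H6. The products are `C[CH:4]=O` and `[O+:8]#[C:5][NH:2][O-:6]`; the second is drawn with a positive formal charge on O8 and a negative one on O6. Reading the two sides against each other, C4-H6 forms, O6-H6 breaks and C5-C4 breaks. The atoms H6, O6, N2, C5 and C4 make up the ring of five atoms at the transition state.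

What would one expect from the structures alone? The forecaster reasoned that the fragment with separated formal charges should lie high in energy. It reasoned that a transition state leading to such a product should come late. The forecaster argued that one and the same hydrogen leaves O6 and arrives at C4 in a single motion, so these two bond changes should go together. The cleavage of the carbon-carbon bond was expected to accompany them, so that the path would have one stage with no intermediate. From the costly product and the need to break a carbon-carbon bond the forecaster inferred a large barrier and guessed a value for it.

Now walk along the computed path. Two conventions are needed: the level is B3LYP-D3(BJ)/def2-SVP in the gas phase and the energies are given in electronic energy, unless something else is named; a barrier is counted from the minimum at the reactant end of the path. Also, by bond order is meant the Wiberg bond order in the IAO basis, by charge the IAO charge.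

Look at where H6 stands between its two partners, and at the distance between the two carbonyl carbons, at a point in the opening part of the stretch: 25% into the stretch of the path in which the bonds change, the electronic energy at B3LYP-D3(BJ)/def2-SVP in the gas phase stands at 50.3 kcal/mol above the minimum at the reactant end of the path; C4-H6 is 1.80 Å long (bond order 0.09), O6-H6 is 0.98 Å long (0.77), C5-C4 is 2.04 Å long (0.57).

The next thing to ask is where the top of the profile lies. The transition state comes at 54% of the stretch of the path in which the bonds change. There the calculation finds a barrier of 72.7 kcal/mol in electronic energy above the minimum at the reactant end of the path at B3LYP-D3(BJ)/def2-SVP in the gas phase. On the same geometries, the second level yields a barrier of 75.3 kcal/mol in electronic energy above the minimum at the reactant end of the path at ωB97M-V/def2-TZVP//B3LYP-D3(BJ)/def2-SVP in the gas phase. On the height of the climb, the blind forecast of 50.0 kcal/mol for the barrier in electronic energy above the minimum at the reactant end of the path at B3LYP-D3(BJ)/def2-SVP in the gas phase lies 22.7 kcal/mol under the calculated value.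

As for the position of that top, the blind forecast that the transition state would be late holds: judged by how far the bond changes have come, the transition state is late.

Now the two bonds to H6. C4-H6 reaches half of its change at 48% of the stretch of the path in which the bonds change, and O6-H6 reaches half of its change at 49% of that stretch. The blind forecast that the two bonds would change together along the path holds: along the path C4-H6 and O6-H6 change together.

How many stages does the path have? The forecast that the path would run in one stage holds: the path has a single stage.

Finally go to the product end and look once again at H6, now next to C4, and at the gap between C4 and C5: 100% into the stretch of the path in which the bonds change, the electronic energy at B3LYP-D3(BJ)/def2-SVP in the gas phase stands at 67.1 kcal/mol above the minimum at the reactant end of the path; C4-H6 is 1.12 Å long (bond order 0.84), O6-H6 is 1.88 Å long (0.06), C5-C4 is 2.63 Å long (0.04).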